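Start with the drawing: `[CH2:6]=[NH+:8][CH2-:1].C[C:5]#[C:9]c1ccc(C#N)cc1>>C[C:5]1=[C:9](c2ccc(C#N)cc2)[CH2:1][NH:8][CH2:6]1`. Partner A is `[CH2:6]=[NH+:8][CH2-:1]`, which bears C1, C6 and N8, and partner B is `C[C:5]#[C:9]c1ccc(C#N)cc1`, which bears C5 and C9. C1 and C6 are unsubstituted methylene ends on either side of N8, and N8 carries one hydrogen. C5 carries a methyl group. C9 carries an aryl ring with a cyano group para to the alkyne. As drawn, from left to right, this step is a 1,3-dipolar cycloaddition of an azomethine ylide to an alkyne. Bonds to watch: C6-C5 forms and C1-C9 forms, C6-N8 drops to a single bond, and the triple bond C5-C9 ends up double. The product is a five-membered ring with one nitrogen.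

The forecaster reasoned that C1 and C6 were electronically equivalent ends, so any imbalance would have to come from partner B. It reasoned that the cyano-bearing ring would make C9 the better site for negative charge. Partner A should then push electron density toward that benzylic position. That would leave C6-C5 further developed at the transition state than C1-C9. The forecaster thought the aryl ring would shield C9 more than the methyl group would shield C5. Both forming bonds were expected to stand well beyond normal bonding distance, with C6-C5 the shorter of the two. For the barrier, the forecaster reasoned that conjugation with the cyano-bearing ring would raise the acceptor ability of partner B and that the methyl group on C5 would cost only a little.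

Now the transition state. How long are the forming bonds there? The optimised structure has C6-C5 at 2.40 Å and C1-C9 at 2.66 Å at the transition state. The forecast of 2.25 Å for C6-C5 is 0.15 Å shorter than the calculated value and counts as a hit. The forecast of 2.40 Å for C1-C9 is 0.26 Å shorter than the calculated value.

How far has each bond come? For that question, bond orders are Wiberg bond orders in the IAO basis and charges are IAO charges, at B3LYP-D3(BJ)/def2-SVP. C6-C5 has covered 22% of the way to its product bond order at the transition state, and C1-C9 has covered 13% of the way to its product bond order. Comparing the two forming bonds, the blind forecast that C6-C5 would be further along than C1-C9 at the transition state has the numbers leaning in its favour: they put C6-C5 ahead, though not by enough on every measure for a firm call. On average the two forming bonds stand at 17% of their change in bond order at the transition state. The bonds inside the partners are worth a note too. Inside partner A, the saddle point shows a C6-N8 bond order of 1.33 and an N8-C1 bond order of 1.41. Partner B has a C5-C9 bond order of 2.51. The saddle point is early, and the path has a single stage. The frequency check gives a single imaginary frequency of 247i cm-1.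

Which frontier pair sits closer in energy? The gap from the HOMO of partner B to the LUMO of partner A at B3LYP-D3(BJ)/def2-SVP, 6.8 eV, is larger than the gap from the HOMO of partner A to the LUMO of partner B at B3LYP-D3(BJ)/def2-SVP, 2.4 eV.

Now the height of the step. Unless something else is named, barriers are counted from the complex of the two partners and given in electronic energy, in the gas phase, at ωB97M-V/def2-TZVP//B3LYP-D3(BJ)/def2-SVP. In the calculation the step has a 4.6 kcal/mol barrier in electronic energy above the complex of the two partners at ωB97M-V/def2-TZVP//B3LYP-D3(BJ)/def2-SVP in the gas phase. The blind forecast of 7.5 kcal/mol for the barrier in electronic energy above the complex of the two partners at ωB97M-V/def2-TZVP//B3LYP-D3(BJ)/def2-SVP in the gas phase lies 2.9 kcal/mol over the calculated value. The computed path closes with a reaction energy that comes to -82.3 kcal/mol in electronic energy between the minima at the two ends of the path at ωB97M-V/def2-TZVP//B3LYP-D3(BJ)/def2-SVP in the gas phase.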